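The question is how the step `[H]\[N:6]=[C:5](C)/C(C)=N\[C:1](C)=[CH:3]\[CH3:8]>>CC1=N[C:1](C)([CH:3]=[CH2:8])[C:5]1(C)[NH2:6]` runs along its path, where its transition state lies and how high its barrier is.

C5 carries a methyl group and is double-bonded to N6, which bears one hydrogen. The other neighbour of C5 is a carbon with a methyl group of its own, and that carbon is double-bonded to a nitrogen. This nitrogen is bonded to C1. C1 carries a third methyl group and is double-bonded to C3. C3 bears one hydrogen and the terminal methyl carbon C8, which holds H8. C1 and C5 are therefore separated by two atoms, so a bond between them closes a four-membered ring of C1, C5, the methyl-bearing carbon and the nitrogen. The product `[CH2:8]=[CH:3][C:1]1(C)N=C(C)[C:5]1(C)[NH2:6]` has this ring, with an amino group on C5 and a vinyl group on C1.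

Two bonds form, C5-C1 and N6-H8, and one breaks, C8-H8. C1-C3 drops to a single bond, C8-C3 rises to a double bond, and C5-N6 drops to a single bond. At the transition state the reacting atoms C1, C3, C8, H8, N6 and C5 form a ring of six atoms.

The forecaster reasoned that closing the four-membered ring would cost the reactant its conjugation. It concluded that the product would be less stable than the reactant. The transition state should therefore resemble the product and lie late on the path. The barrier should be high, since it should pay for a hydrogen shift, the ring closure and the lost conjugation at once. On the timing, the forecaster judged that N6 could take up a hydrogen from the methyl group with small geometric cost. Forming C5-C1 would require bending the chain into the four-membered arrangement, so the hydrogen transfer should run ahead of it. The forecaster pictured a path in two stages, with H8 moved first and the carbon-carbon bond closing afterwards.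

Now to the calculation. Energies are given in electronic energy at B3LYP-D3(BJ)/def2-SVP in the gas phase, unless something else is named, and a barrier is counted from the minimum at the reactant end of the path. Throughout, charges are IAO charges and bond orders are Wiberg bond orders in the IAO basis.

Three pairs of atoms are worth watching along the path: C5 and C1, N6 and H8, C8 and H8. At 1% of the stretch of the path in which the bonds change the electronic energy at B3LYP-D3(BJ)/def2-SVP in the gas phase is 25.6 kcal/mol above the minimum at the reactant end of the path, with C5-C1 at 2.44 Å (bond order 0.04), N6-H8 at 1.97 Å (0.05), C8-H8 at 1.12 Å (0.88).

The next thing to locate is the summit of the path. The transition state lies at 43% of the stretch of the path in which the bonds change. The ring of six atoms is what to look at there. At 43% of the stretch of the path in which the bonds change the electronic energy at B3LYP-D3(BJ)/def2-SVP in the gas phase is 51.3 kcal/mol above the minimum at the reactant end of the path, with C5-C1 at 2.21 Å (bond order 0.31), N6-H8 at 1.27 Å (0.51), C8-H8 at 1.50 Å (0.37). The step has a barrier of 51.3 kcal/mol in electronic energy above the minimum at the reactant end of the path at B3LYP-D3(BJ)/def2-SVP in the gas phase. Beside it stands a barrier of 55.7 kcal/mol in electronic energy above the minimum at the reactant end of the path at ωB97M-V/def2-TZVP//B3LYP-D3(BJ)/def2-SVP in the gas phase. As to the height, the blind forecast of 42.0 kcal/mol for the barrier in electronic energy above the minimum at the reactant end of the path at B3LYP-D3(BJ)/def2-SVP in the gas phase came out 9.3 kcal/mol too low. For the place of the saddle point on the path, the blind forecast that the transition state would be late does not hold: judged by how far the bond changes have come, the transition state is central.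

Do the bonds change together or one after the other? C8-H8 is half changed at 40% of the stretch of the path in which the bonds change, N6-H8 is half changed at 42% of that stretch, and C5-C1 is half changed at 52% of that stretch. At the transition state, C5-C1 is less advanced than N6-H8. Concerning the sequence, the blind forecast that N6-H8 would change before C5-C1 along the path has the numbers leaning for it: they put N6-H8 ahead, though not by enough on every measure for a firm call. The forecast that the path would run in two stages does not hold: the path runs in one stage.

The place to look at next lies close to the far edge of the stretch, with the same three pairs of atoms in view. At 98% of the stretch of the path in which the bonds change the electronic energy at B3LYP-D3(BJ)/def2-SVP in the gas phase is 26.4 kcal/mol above the minimum at the reactant end of the path, with C5-C1 at 1.79 Å (bond order 0.78), N6-H8 at 1.03 Å (0.90), C8-H8 at 2.25 Å (0.02). At 98% of that stretch the path is not yet at its end: the energy there lies 12.5 kcal/mol above the minimum at the product end of the path. The step comes with a reaction energy in electronic energy between the minima at the two ends of the path at B3LYP-D3(BJ)/def2-SVP in the gas phase that comes to 13.9 kcal/mol.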